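I look at what is drawn: `Cl/[CH:8]=[CH:9]\[CH:7]=[CH2:1].c1coc([CH:6]=[O:3])n1>>Cl[C@H:8]1[CH:9]=[CH:7][CH2:1][O:3][C@@H:6]1c1ncco1`. Chlorine sits on C8, at one end of the diene. The other end, C1, is a bare methylene end. On the second molecule, C6 is the aldehyde carbon, double-bonded to O3. C6 also carries the oxazole ring, joined at the ring carbon between its oxygen and its nitrogen.

As drawn, from left to right, this step is a hetero-Diels-Alder reaction of a diene with a heterodienophile.

Two bonds form: C8-C6 and C1-O3. C6-O3 drops to a single bond. C8-C9 and C7-C1 each drop to a single bond, and C9-C7 rises to a double bond. The new ring has six atoms: C8, C9, C7, C1, O3 and C6. The path in question is the endo one.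

Before any energy, I follow a blind forecast. The forecaster reasoned that a strong pi bond would make the carbonyl a poor two-atom partner. It reasoned that the oxazole ring would lower the acceptor orbital and help. The forecaster thought that the chlorine on C8 would swing inward at a cost and would stand close to the forming C8-C6 bond. It expected a barrier somewhat above that of a carbon-only cycloaddition. The forecaster reasoned that two pi bonds would give way to two sigma bonds, one of them a carbon-oxygen bond. It expected the lost carbonyl pi bond and two substituents on adjacent ring carbons to limit the gain. It expected a moderately downhill reaction.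

Now I need numbers. What follows is electronic energy at ωB97M-V/def2-TZVP on geometries from B3LYP-D3(BJ)/def2-SVP in the gas phase, with each barrier counted from the separated molecules, wherever nothing else is named.

I start at the bare saddle point. The calculation arrives at a barrier of 28.1 kcal/mol at ωB97M-V/def2-TZVP//B3LYP-D3(BJ)/def2-SVP in the gas phase, in electronic energy, above the separated molecules.

The blind forecast of 27.0 kcal/mol for the barrier in electronic energy above the separated molecules at ωB97M-V/def2-TZVP//B3LYP-D3(BJ)/def2-SVP in the gas phase turned out 1.1 kcal/mol too low, which counts as a hit.

I walk through the kinds of energy in turn. First comes a barrier of 29.9 kcal/mol at ωB97M-V/def2-TZVP//B3LYP-D3(BJ)/def2-SVP in the gas phase, in electronic energy with zero-point energy, above the separated molecules. Next I note a barrier of 29.0 kcal/mol at ωB97M-V/def2-TZVP//B3LYP-D3(BJ)/def2-SVP in the gas phase, in enthalpy, above the separated molecules. Then I reach a barrier of 43.3 kcal/mol at ωB97M-V/def2-TZVP//B3LYP-D3(BJ)/def2-SVP in the gas phase, in free energy (harmonic, 1 atm), above the separated molecules. The low modes get their own treatment in a barrier of 44.0 kcal/mol at ωB97M-V/def2-TZVP//B3LYP-D3(BJ)/def2-SVP in the gas phase, in free energy (low modes after Grimme, 1 atm), above the separated molecules.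

For dissolved molecules the standard state is a fixed molar concentration, in place of a fixed pressure.

On that footing I read a barrier of 41.4 kcal/mol at ωB97M-V/def2-TZVP//B3LYP-D3(BJ)/def2-SVP in the gas phase, in free energy (harmonic, 1 M), above the separated molecules. My final entry on this climb is a barrier of 42.1 kcal/mol at ωB97M-V/def2-TZVP//B3LYP-D3(BJ)/def2-SVP in the gas phase, in free energy (low modes after Grimme, 1 M), above the separated molecules.

Now I turn to where the step leads. The path ends at a -25.7 kcal/mol reaction energy at ωB97M-V/def2-TZVP//B3LYP-D3(BJ)/def2-SVP in the gas phase, in electronic energy, between the minima at the two ends of the path. The geometry method returns a -20.7 kcal/mol reaction energy at B3LYP-D3(BJ)/def2-SVP in the gas phase, in electronic energy, between the minima at the two ends of the path. My last figure is a -27.9 kcal/mol reaction energy at ωB97M-V/def2-TZVP//B3LYP-D3(BJ)/def2-SVP in the gas phase, in electronic energy, between the separate, relaxed molecules of the two sides.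

The blind forecast of -16.0 kcal/mol for the reaction energy in electronic energy between the separate, relaxed molecules of the two sides at ωB97M-V/def2-TZVP//B3LYP-D3(BJ)/def2-SVP in the gas phase turned out 11.9 kcal/mol too high.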